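I start with the dipole as drawn, `C/[N+:8]([CH2-:2])=[CH:1]/[C:9](C)=O`. C2 is a bare methylene end on N8. C1 carries the acetyl group through C9. N8 also carries a methyl group. Now the alkene of the cyanomethyl member, `C/[CH:7]=[CH:3]\CC#N`. C7 bears a methyl group and C3 bears the cyanomethyl group. The other alkene is `C/[CH:7]=[CH:3]\C(F)(F)F`. C7 is unchanged there, and a trifluoromethyl group stands on C3.

I write out the reaction for the cyanomethyl member: `C/[N+:8]([CH2-:2])=[CH:1]/[C:9](C)=O.C/[CH:7]=[CH:3]\CC#N>>C[N:8]1[CH2:2][C@@H:7](C)[C@@H:3](CC#N)[C@H:1]1[C:9](C)=O`. Two bonds form, C1-C3 and C2-C7. I read the product on its own: `C[C:9](=O)[C@@H:1]1[C@H:3](CC#N)[C@H:7](C)[CH2:2][N:8]1C` holds a five-membered ring with the nitrogen in it. The varied group sits on C3, an atom that gains a bond. That is the one change. I fix that and move on.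

What should the change do to the barrier? The forecaster reasoned that the ylide was electron rich despite the acetyl group. It thought the filled orbital of the dipole would dominate. Anything that lowered the empty orbital of the alkene should speed the reaction. A trifluoromethyl group right on C3 should lower that orbital substantially. The forecaster thought the group should also make C3 more electrophilic, which is probably mistaken, as such a group has that effect mainly on the far carbon, C7. In the cyanomethyl group the cyano function would sit one carbon away from C3. Its pull on the double bond was thought to be attenuated. The forecaster expected the trifluoromethyl alkene to have the lower barrier and guessed a size for the gap.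

The setting, unless another is named: electronic energy, ωB97M-V/def2-TZVP//B3LYP-D3(BJ)/def2-SVP, the gas phase, with a barrier measured from the separated molecules. The members are compared by their exo transition states, and the endo ones are left out. The blind forecast that the trifluoromethyl member would have the lower barrier does not hold: the barrier in electronic energy above the separated molecules at ωB97M-V/def2-TZVP//B3LYP-D3(BJ)/def2-SVP in the gas phase for the trifluoromethyl member, 4.8 kcal/mol, is higher than that for the cyanomethyl member, 3.3 kcal/mol. On the size of the gap, the blind forecast of 2.0 kcal/mol for the gap by which the trifluoromethyl member would lie below the other, both barriers taken in electronic energy above the separated molecules at ωB97M-V/def2-TZVP//B3LYP-D3(BJ)/def2-SVP in the gas phase, came out 3.5 kcal/mol too large.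

I write the difference once as a single statement: the barrier in electronic energy above the separated molecules at ωB97M-V/def2-TZVP//B3LYP-D3(BJ)/def2-SVP in the gas phase of the cyanomethyl member lies 1.5 kcal/mol below that of the trifluoromethyl member.

Now the transition states, one bond at a time. The varied group stands on C3. The bond to ask about is C1-C3. In the calculation, C1-C3 at the transition state of the cyanomethyl member, 2.66 Å, is longer than that bond at the transition state of the trifluoromethyl member, 2.54 Å. By bond order is meant the Wiberg bond order in the IAO basis, at B3LYP-D3(BJ)/def2-SVP. How far has C1-C3 come in bond order? The share of its change in bond order that C1-C3 has made at the transition state of the trifluoromethyl member, 23%, and that at the transition state of the cyanomethyl member, 23%, are about the same.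

C2-C7 is the other new bond. It joins the methylene end to the carbon with the methyl group. I ask the same two questions of it. C2-C7 at the transition state of the cyanomethyl member, 2.09 Å, is shorter than that bond at the transition state of the trifluoromethyl member, 2.24 Å. The share of its change in bond order that C2-C7 has made at the transition state of the cyanomethyl member, 44%, is larger than that at the transition state of the trifluoromethyl member, 35%.

Now each member on its own, its two new bonds side by side. C2-C7 at the transition state of the cyanomethyl member, 2.09 Å, is shorter than C1-C3, 2.66 Å. At the transition state of the cyanomethyl member, C1-C3 is less advanced than C2-C7. I turn to the trifluoromethyl member. C2-C7 at the transition state of the trifluoromethyl member, 2.24 Å, is shorter than C1-C3, 2.54 Å.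

Where do these saddle points sit on the path? The transition state is early in both members.

Where does the step end? The reaction energy in electronic energy between the separate, relaxed molecules of the two sides at ωB97M-V/def2-TZVP//B3LYP-D3(BJ)/def2-SVP in the gas phase for the trifluoromethyl member, -55.6 kcal/mol, is higher than that for the cyanomethyl member, -57.0 kcal/mol.

The barrier in electronic energy above the separated molecules at B3LYP-D3(BJ)/def2-SVP in the gas phase for the trifluoromethyl member, -1.0 kcal/mol, and that for the cyanomethyl member, -1.9 kcal/mol, are about the same.

Does the barrier go along with the C2-C7 distance at the transition state?

In this pair the lower barrier in electronic energy above the separated molecules at ωB97M-V/def2-TZVP//B3LYP-D3(BJ)/def2-SVP in the gas phase goes with the shorter C2-C7 distance at the transition state.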